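Chlorine and hydrogen atoms line the bond that turns in each of the cases taken up here, and that bond joins a chlorinated benzene ring to a fused pair of six-membered rings built around a pyrimidine. The first case is `C/C(N(C)C)=[N:4]\[c:8]1nc2nc(C)ncc2[cH:7][c:6]1-[c:1]1[c:3]([Cl:9])ccc[c:5]1[Cl:10]` (molecule A); the second is `O=C(c1ccc([N+](=O)[O-])o1)N1CCN(c2ncnc3c2c[c:12](Cl)[c:13](-[c:17]2[c:14]([Cl:11])cc(Cl)c[cH:16]2)[cH:15]3)CC1` (molecule B). In each the step is a biaryl-type turn through the plane. The drawings are alike in that arrangement, and each benzene ring holds a chlorine beside the bond. They part on the fused side: molecule A has a pyridine ring fused to its pyrimidine and an amidine nitrogen attached beside the bond, whereas molecule B has a quinazoline core, a chlorine beside the bond, and far away a piperazine carrying a nitrofuran amide. A neural network potential named OrbMol v2 provided both energies and geometries.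

The reading begins with the flanks of molecule A. Of the four atoms beside the axis of molecule A, C5 bears a chlorine, C3 bears a chlorine, C8 bears a nitrogen substituent and C7 bears a hydrogen. Turning one ring through the plane of the other forces each flanking atom of one ring past a flanking atom of the other, and the pairing names the groups that meet. Going through the plane brings C8 of molecule A past C3 and C7 past C5. On paper, that sets a chlorine against the amidine nitrogen on one edge and a chlorine against a hydrogen on the other. At the saddle point the twist about C6-C1 of molecule A comes to 12°; it is about 75° at the start and about 75° at the end. The torsion angle C8-C6-C1-C5 of molecule A is 173° at the saddle point. The amidine arm, with its methyl and dimethylamino groups on the carbon double-bonded to N4, stays attached at C8 throughout. Where C8 of molecule A passes C3, the nearest approach is N4···Cl9 at 2.77 Å. On the edge where C7 of molecule A faces C5, the closest contact at the transition state is H7···Cl10 at 2.33 Å. Further numbers describe the hinge itself. C6-C1 of molecule A moves from 1.48 Å through 1.50 Å in the transition state to 1.48 Å. The angle C6-C1-C5 of molecule A is 121° at the start, 120° at the saddle and 122° at the end. The potential mimics ωB97M-V/def2-TZVPD.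

Molecule B offers a different set of flanks. Around C17-C13 of molecule B, C12 bears a chlorine, C15 bears a hydrogen, C14 bears a chlorine and C16 bears a hydrogen. A further chlorine, opposite C17 on the same ring, stands clear of the path. At the transition state C14 of molecule B faces C15 and C16 faces C12. Each edge then sets a chlorine against a hydrogen. At the saddle point the twist of one ring against the other of molecule B comes to 2°; it is about 75° at the start and about 80° at the end. At the transition state, where C14 of molecule B meets C15, Cl11···H15 is down to 2.19 Å.

The zero is the starting form, in gas-phase electronic energy. The computation shows a 35.0 kcal/mol barrier for molecule A and a 19.0 kcal/mol barrier for molecule B. Each barrier comes from one starting conformer only. Set side by side, the drawings put an amidine nitrogen against a chlorine in molecule A, and a hydrogen in that role on both edges of molecule B. The barrier of molecule A is 16.0 kcal/mol higher than that of molecule B. Each path ends in a form drawn like its start. End minus start of molecule A is 0.3 kcal/mol, too little to call one the lower; the end of molecule B lies at 0.1 kcal/mol against the start, which counts as level. One transition state was computed per molecule, and others may exist. The nitrofuran amide of molecule B and the methyl group on the pyrimidine of molecule A lie well away from the turning bond. The molecules differ in more than the groups next to the axis.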